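In `FC(F)(F)[C:4]1=[C:7](C(F)(F)F)[C@@:8]2(c3ccccc3Cl)[CH:9]=[CH:2][C@@H:1]1O2` and `Fc1cccc([C@@:8]23[CH:9]=[CH:2][C@@H:1](O2)[C:4](C(F)(F)F)=[C:7]3C(F)(F)F)c1` an oxygen bridge links C8 and C1, a double bond joins C4 and C7, and another double bond joins C2 and C9. C4 and C7 each carry a trifluoromethyl group, and C8 carries the aryl group. The bonds C8-C7 and C1-C4 break. Their loss releases the alkyne with its two trifluoromethyl groups and leaves a furan ring with the aryl group on C8. The one change is that aryl group: 2-chlorophenyl in one member, 3-fluorophenyl in the other. It stands on C8, an atom that loses a bond, and its halogen is bonded to the benzene ring.

From these structures one would expect two small, opposing effects in the 2-chlorophenyl member. The forecaster reasoned that the chlorine would sit close to the trifluoromethyl group on C7 and to the oxygen bridge, and that the relief as C8-C7 lengthened would lower the barrier slightly. It also expected the chlorine to twist the aryl ring out of the plane of the forming furan, and that loss of conjugation should raise the barrier slightly. The remote fluorine of the 3-fluorophenyl member was expected to do neither. The forecaster concluded that the two effects would nearly cancel and that the two barriers would be about the same; it expected a faint lean toward the 2-chlorophenyl member having the lower one.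

The level is ωB97M-V/def2-TZVP//B3LYP-D3(BJ)/def2-SVP in the gas phase and the energies are given in electronic energy, unless something else is named; a barrier is counted from the reactant at its lowest located minimum. The blind forecast that the two barriers would come out about the same does not hold: the barrier in electronic energy above the reactant at its lowest located minimum at ωB97M-V/def2-TZVP//B3LYP-D3(BJ)/def2-SVP in the gas phase for the 3-fluorophenyl member, 35.7 kcal/mol, is lower than that for the 2-chlorophenyl member, 37.3 kcal/mol. Turning to the size of the difference, the blind forecast of 0.6 kcal/mol for the gap between the two barriers in electronic energy above the reactant at its lowest located minimum at ωB97M-V/def2-TZVP//B3LYP-D3(BJ)/def2-SVP in the gas phase came out 1.0 kcal/mol too small. Counted between the two members, the barrier in electronic energy above the reactant at its lowest located minimum at ωB97M-V/def2-TZVP//B3LYP-D3(BJ)/def2-SVP in the gas phase of the 2-chlorophenyl member lies 1.6 kcal/mol above that of the 3-fluorophenyl member.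

The varied group stands on C8. The bonds to ask about next are C8-C7 and C1-C4. C1-C4 at the transition state of the 2-chlorophenyl member, 2.04 Å, is shorter than C8-C7, 2.32 Å. C1-C4 at the transition state of the 3-fluorophenyl member, 2.02 Å, is shorter than C8-C7, 2.35 Å. By bond order is meant the Wiberg bond order in the IAO basis, by charge the IAO charge, at B3LYP-D3(BJ)/def2-SVP. The two members are about the same in the C1-C4 distance, the charge on C8, the charge on C1, the charge on C4 and the charge on C7, all at the transition state. As for the place of the saddle point on the path, the transition state is late in both members. At the far end of the step, the reaction energy in electronic energy between the separate, relaxed molecules of the two sides at ωB97M-V/def2-TZVP//B3LYP-D3(BJ)/def2-SVP in the gas phase for the 3-fluorophenyl member, 23.6 kcal/mol, and that for the 2-chlorophenyl member, 24.0 kcal/mol, are about the same. Finally, the barrier in electronic energy above the reactant at its lowest located minimum at B3LYP-D3(BJ)/def2-SVP in the gas phase for the 2-chlorophenyl member, 30.8 kcal/mol, is higher than that for the 3-fluorophenyl member, 28.6 kcal/mol.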